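What sits on or next to the reacting atoms in `[CH:1]#[N+:9][NH-:6].Fc1ccc([CH:2]=[O:3])cc1>>Fc1ccc([C@@H:2]2[NH:6][N:9]=[CH:1][O:3]2)cc1`? The step drawn here, read from left to right, is a 1,3-dipolar cycloaddition of a nitrile imine to a carbonyl group.

In the nitrile imine, C1 carries one hydrogen and is triple-bonded to N9. N9 carries no hydrogen, holds the formal positive charge and is joined to N6. N6 carries one hydrogen and the formal negative charge. This chain of three atoms bears no carbon substituent at either end.

And the aldehyde? C2 is its carbonyl carbon, and it carries one hydrogen and a benzene ring. That ring has a fluorine atom para to the carbon that bears C2. O3 is double-bonded to C2 and carries nothing else.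

Which bonds change? Two bonds form. C1-O3 forms between the carbon end of the nitrile imine and the carbonyl oxygen. N6-C2 forms between the nitrogen end of the nitrile imine and the carbonyl carbon. In the same step, O3-C2 drops to a single bond and C1-N9 drops to a double bond. The benzene ring and its fluorine atom stand unchanged on both sides of the drawing.

Which atoms take part at the saddle point? There the reacting atoms form a ring of five atoms: C1, N9, N6, C2 and O3.

What is new in the product? It holds a five-membered ring with one oxygen and two nitrogen atoms, and the formal charges are gone. C2 now bears its hydrogen, the fluorophenyl ring, N6 and O3. C1 bears its hydrogen, O3 and the double bond to N9, and N6 bears its hydrogen.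

Geometries from B3LYP-D3(BJ)/def2-SVP; on them electronic energies in the gas phase, barriers from the separated molecules.

10.8 kcal/mol at B3LYP/def2-SVP, 5.3 kcal/mol at B3LYP-D3(BJ)/def2-SVP: this step's barrier moves by -5.5 kcal/mol between the two.

Eight of ten of the 35 steps of its class computed alike show a move between -8.2 kcal/mol and -4.3 kcal/mol, with a median of -6.5 kcal/mol: this step lies inside that span.

A next step of this class computed alike: its barrier at B3LYP/def2-SVP plus the class's median, give or take 2.2 kcal/mol, is what to expect at B3LYP-D3(BJ)/def2-SVP: it held in eight of ten or more of these steps.

For this step too the sum came within the allowance: 4.3 kcal/mol, 1.0 kcal/mol from its barrier at B3LYP-D3(BJ)/def2-SVP; without the median added the miss is 5.5 kcal/mol; this step is itself among the 35 steps counted.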